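Both paths share their starting structure, their product and the bonds they change, and the drawing is the place to begin: `C[C:2](C)=[N+:6](CC#N)[B-:4](F)(F)[CH2:9][CH:3]=[CH2:1]>>C[C:2](C)([CH2:1][CH:3]=[CH2:9])[N:6](CC#N)[B:4](F)F`.

The starting molecule is `[CH2:1]=[CH:3][CH2:9][B-:4](F)(F)[N+:6](CC#N)=[C:2](C)C`. Boron, B4, carries two fluorines and an allyl group, and it is bound to N6. In the drawing N6 holds a formal plus charge and B4 a formal minus charge. N6 also carries a cyanomethyl group and a double bond to C2, and C2 bears two methyl groups. The allyl group runs from C9, the methylene end on boron, through C3 to C1, the terminal carbon of its double bond.

Now read across the arrow. One new carbon-carbon bond appears: C1-C2 forms. One bond goes: C9-B4 breaks. The double bond of the allyl group moves along the chain: C3-C9 rises to a double bond and C1-C3 drops to a single bond. N6-C2 drops to a single bond as well. The product is `[CH2:9]=[CH:3][CH2:1][C:2](C)(C)[N:6](CC#N)[B:4](F)F`. In it, C2 carries two methyl groups, the allyl group and N6, boron has three neighbours, and the formal charges are gone. The cyanomethyl group and the two fluorines stay as drawn on both sides of the arrow. For anyone planning a synthesis, the point of the drawing is a new carbon-carbon bond at a carbon that already holds two methyl groups.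

At the transition state the reacting atoms form a ring of six atoms. Walk around it: C1 to C3, C3 to C9, C9 to B4, B4 to N6, N6 to C2, and C2 to C1 through the new bond. These six atoms are shared by both paths, and the fork lies in the shape of their ring. One path is the allyl shift over the boat: at the saddle point the six atoms lie roughly as in the boat form of cyclohexane. The other is the allyl shift over the chair, with the six atoms lying roughly as in the chair form of cyclohexane.

For the bonds and atoms in what comes, by bond order is meant the Wiberg bond order in the IAO basis, by charge the IAO charge, at B3LYP-D3(BJ)/def2-SVP. Three questions are open. How far has the breaking bond come at each transition state? How high is each barrier, counted from the one shared reactant? And what else differs between the two transition states?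

Start with the boat and the bond that leaves boron: C9-B4 has made 40% of its change in bond order at the transition state of the allyl shift over the boat path. Now the chair, and that bond again: C9-B4 has made 32% of its change in bond order at the transition state of the allyl shift over the chair path.

Next comes the height of each path, and the energies need their convention: here the level is ωB97M-V/def2-TZVP//B3LYP-D3(BJ)/def2-SVP in the gas phase, energies are told in electronic energy and a barrier is measured from the reactant at its lowest located minimum, save where something else is named. For these two ring shapes, going from the allyl shift over the boat path to the allyl shift over the chair path lowers the barrier in electronic energy above the reactant at its lowest located minimum at ωB97M-V/def2-TZVP//B3LYP-D3(BJ)/def2-SVP in the gas phase by 8.8 kcal/mol, from 20.4 kcal/mol to 11.6 kcal/mol. With both barriers in hand, the allyl shift over the chair path is favoured over the allyl shift over the boat path, of the paths computed.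

What tells the two transition states apart? The bond to boron is the place to look: the share of its change in bond order that C9-B4 has made at the transition state of the allyl shift over the chair path, 32%, is smaller than that at the transition state of the allyl shift over the boat path, 40%. For the new bond and for three of the ring atoms, the two paths are about the same in the share of its change in bond order that C1-C2 has made, the charge on C9, the charge on B4 and the charge on C2, all at the transition state. At C1, the carbon that meets C2, the calculation shows C1 with a charge of -0.33 e at the transition state of the allyl shift over the boat path beside C1 with a charge of -0.31 e at the transition state of the allyl shift over the chair path.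

Both paths arrive at one product, and the reaction energy in electronic energy between the reactant and the product, each at its lowest located minimum at ωB97M-V/def2-TZVP//B3LYP-D3(BJ)/def2-SVP in the gas phase on the allyl shift over the boat path, -18.0 kcal/mol, and that on the allyl shift over the chair path, -18.0 kcal/mol, are about the same. A second pair of barriers stands beside the first: the barrier in electronic energy above the reactant at its lowest located minimum at B3LYP-D3(BJ)/def2-SVP in the gas phase on the allyl shift over the boat path, 16.9 kcal/mol, is higher than that on the allyl shift over the chair path, 8.3 kcal/mol.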